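`C/[CH:5]=[CH:9]/[CH:7]=[CH:4]/CO.C[CH:3]=[O:8]>>C[C@H:5]1[CH:9]=[CH:7][C@@H:4](CO)[O:8][C@@H:3]1C`

`CO/[CH:4]=[CH:7]/[CH:9]=[CH:5]/C.C[CH:3]=[O:8]>>CO[C@@H:4]1[CH:7]=[CH:9][C@H:5](C)[C@@H:3](C)[O:8]1`

The two reactions drawn here belong to one class: read from left to right, each is a hetero-Diels-Alder reaction of a diene with a heterodienophile.

Both reactions share the same heterodienophile, acetaldehyde, and the same diene skeleton: a chain of four carbons, C5, C9, C7 and C4, with double bonds drawn between C5 and C9 and between C7 and C4, and a methyl group on C5. In both, two bonds form: C5-C3 joins the carbonyl carbon to one end of the diene, and C4-O8 joins the carbonyl oxygen to the other end. C3-O8, C5-C9 and C7-C4 each drop to a single bond, and C9-C7 rises to a double bond; no bond breaks. The one group that is changed stands on C4, an atom that gains a bond. In the hydroxymethyl member, C4 carries a carbon that bears a hydroxyl group. In the methoxy member, C4 carries an oxygen that bears a methyl group. Each product is a dihydropyran, a six-membered ring of O8, C3, C5, C9, C7 and C4, with its remaining double bond between C9 and C7. C3 and C5 each bear a methyl group, and C4 keeps the group of its member, next to the ring oxygen O8.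

The numbers compared are electronic energies in the gas phase; either member's barrier starts from the separated molecules; two barriers that lie 1.0 kcal/mol or less apart count as too close to call; each structure is the one optimised at B3LYP-D3(BJ)/def2-SVP, whatever the level of its energy. The members are compared by their exo transition states, and the endo ones are left out.

The hydroxymethyl member comes to a barrier of 17.5 kcal/mol at B3LYP-D3(BJ)/def2-SVP, the methoxy member to one of 18.6 kcal/mol: the hydroxymethyl member has the lower barrier, by 1.1 kcal/mol.

At ωB97M-V/def2-TZVP one finds a barrier of 23.5 kcal/mol for the hydroxymethyl member and of 23.2 kcal/mol for the methoxy member; the gap, 0.3 kcal/mol, is too close to call.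

Set against B3LYP-D3(BJ)/def2-SVP, ωB97M-V/def2-TZVP moves the hydroxymethyl member's barrier by +6.0 kcal/mol and the methoxy member's by +4.6 kcal/mol: the gap (the methoxy member's barrier less the hydroxymethyl member's) goes from +1.1 kcal/mol to -0.3 kcal/mol and so moves by 1.4 kcal/mol.

For the 509 pairs counted in this class, which 516 reactions make up, a gap moves by 0.5 kcal/mol in the median where a barrier moves by 5.1 kcal/mol (sizes alone), and by 0.9 kcal/mol or less in eight pairs of ten; of the 357 pairs whose gap is called at B3LYP-D3(BJ)/def2-SVP, the order at ωB97M-V/def2-TZVP is the same in 331, the reverse in 1 and too close to call in 25; this pair is among those counted.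

With a further pair of the class in view, take the gap at B3LYP-D3(BJ)/def2-SVP as the estimate of the gap at ωB97M-V/def2-TZVP, usually to within 0.9 kcal/mol; against a gap's 0.5 kcal/mol, a barrier's own median move is 5.1 kcal/mol: twice as much or more; how true either level is lies outside these numbers.

With 1.4 kcal/mol, the move of this pair's gap lies beyond the allowance of 0.9 kcal/mol; the pair's order, called at B3LYP-D3(BJ)/def2-SVP, comes too close to call at ωB97M-V/def2-TZVP.

How often such an estimate holds was counted on some computed cases of the class; for further cases it may hold less often.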